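`[CH:8]#[N+:4][S-:6].C[C:2](C)=[CH:5]C1CC1`

C8-C5 and S6-C2 are the two bonds to make, read off `[CH:8]#[N+:4][S-:6].C[C:2](C)=[CH:5]C1CC1>>C[C:2]1(C)[S:6][N:4]=[CH:8][C@H:5]1C1CC1`. As drawn, from left to right, this step is a 1,3-dipolar cycloaddition of a nitrile sulfide to an alkene. Left side, two molecules. `[CH:8]#[N+:4][S-:6]` is the nitrile sulfide: C8 carries one hydrogen and a triple bond to N4, N4 bears the formal plus charge, and S6, bonded to N4 alone, bears the formal minus charge. `C[C:2](C)=[CH:5]C1CC1` is the alkene, with C2 and C5 as its doubly bonded carbons. C2 carries two methyl groups; C5 carries one hydrogen and a cyclopropyl group. Right side, one molecule, `C[C:2]1(C)[S:6][N:4]=[CH:8][C@H:5]1C1CC1`: a five-membered ring made of C2, S6, N4, C8 and C5, with sulfur and nitrogen as neighbours. Orientation as drawn: sulfur ends on the dimethyl carbon, and the carbon of the nitrile sulfide ends on the cyclopropyl-bearing carbon. No pair of bonded atoms comes apart outright. C5-C2 drops to a single bond. C8-N4 is drawn triple on the left and double on the right. The product carries no formal charges, and C5 is drawn as a stereocentre with a defined configuration. The geometries come from B3LYP-D3(BJ)/def2-SVP and stay the same at both levels; a reaction energy is the difference between the separate, relaxed molecules of the two sides; the energies are electronic, in the gas phase. From B3LYP-D3(BJ)/def2-SVP to ωB97M-V/def2-TZVP this step's reaction energy goes from -44.5 kcal/mol to -52.2 kcal/mol: the reaction energy shifts by -7.7 kcal/mol. In this class, with 792 steps counted, the same change of level shifts the reaction energy by -7.6 kcal/mol in the median, by -9.4 kcal/mol to -6.3 kcal/mol in eight of ten; this step is among those counted and lies inside that span. For a further step of this class, the class's rule gives that step's reaction energy at ωB97M-V/def2-TZVP as the one at B3LYP-D3(BJ)/def2-SVP less 7.6 kcal/mol; 1.8 kcal/mol is the margin (how far that span reaches from its median); the margin is on the shift between the two levels alone, not on how accurate either level is. Worked on this step, -44.5 kcal/mol less 7.6 kcal/mol makes -52.1 kcal/mol; at ωB97M-V/def2-TZVP the calculation gives -52.2 kcal/mol, a gap of 0.1 kcal/mol, inside the margin.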